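Notes to self on this azide. Start at the reactant end of the path, where the molecule stands as drawn on the left: `c1coc([C:2](c2ccco2)=[CH:9][CH2:3][N:1]=[N+:5]=[N-:6])c1>>c1coc([C:2](c2ccco2)([N:6]=[N+:5]=[N-:1])[CH:9]=[CH2:3])c1`. Read the left side atom by atom. C3 is a methylene carbon with two hydrogens, and it carries the azide chain through N1. The chain runs N1, N5, N6, with a formal plus charge on N5 and a formal minus charge on N6. C3 is singly bonded to C9. C9 has one hydrogen and a double bond to C2, and C2 bears two furan rings, each joined through the ring carbon next to the oxygen. Now the right side. The chain hangs from C2 through N6, with the formal plus charge still on N5 and the formal minus charge now on N1, so the two ends of the chain have traded places. C2 now has four single bonds: to N6, to C9 and to the two rings. C9 and C3 make up a terminal vinyl group. The two rings are drawn alike on both sides.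

As drawn, from left to right, this step is a [3,3]-sigmatropic shift of an allylic azide (Winstein rearrangement).

As drawn, one bond forms and one breaks: N6-C2 forms, N1-C3 breaks. Along the three carbons, C3-C9 rises to a double bond and C9-C2 drops to a single bond.

Conventions for everything below. Energies are given in electronic energy at B3LYP-D3(BJ)/def2-SVP in the gas phase, unless something else is named, and a barrier is counted from the minimum at the reactant end of the path. Also, the bond orders are of Wiberg's kind, in the IAO basis.

The two bonds to track from here on are N6-C2 and N1-C3. For this pair, 1% into the stretch of the path in which the bonds change, the electronic energy at B3LYP-D3(BJ)/def2-SVP in the gas phase stands at 10.0 kcal/mol above the minimum at the reactant end of the path; N6-C2 is 2.71 Å long (bond order 0.03), N1-C3 is 1.57 Å long (0.85).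

Where does the transition state lie? The transition state comes at 54% of the stretch of the path in which the bonds change. Judged by how far the bond changes have come at the transition state, 56% on average (under 40% early, over 60% late), the transition state is central; the per cent of the stretch says where it lies on the way, which is another measure.

How high does the energy stand there? The calculation arrives at a barrier in electronic energy above the minimum at the reactant end of the path at B3LYP-D3(BJ)/def2-SVP in the gas phase that comes to 25.9 kcal/mol. Right beside it belongs a barrier in electronic energy above the minimum at the reactant end of the path at ωB97M-V/def2-TZVP//B3LYP-D3(BJ)/def2-SVP in the gas phase that comes to 30.3 kcal/mol.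

Do N6-C2 and N1-C3 change together, or one after the other? Along the path N6-C2 lags behind N1-C3. In numbers, N1-C3 is half changed at 26% of the stretch of the path in which the bonds change, and N6-C2 is half changed at 71% of that stretch.

Which of the two has come further at the transition state? N1-C3 is further along than N6-C2 at the transition state. The path has a single stage.

Back to the same pair, with N6 and C2 on one side and N1 and C3 on the other: 74% into the stretch of the path in which the bonds change, the electronic energy at B3LYP-D3(BJ)/def2-SVP in the gas phase stands at 24.4 kcal/mol above the minimum at the reactant end of the path; N6-C2 is 1.93 Å long (bond order 0.50), N1-C3 is 2.74 Å long (0.07).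

The point at 74% of that stretch is not the path's end: its energy stands 12.5 kcal/mol above the minimum at the product end of the path. For the whole step, this azide shows a reaction energy in electronic energy between the minima at the two ends of the path at B3LYP-D3(BJ)/def2-SVP in the gas phase that comes to 11.9 kcal/mol.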